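The question: which bonds change in the step `[CH2:5]=[S+:3][O-:9].[CH2:8]=[CH2:1]>>[CH2:5]1[S:3][O:9][CH2:1][CH2:8]1`, and how high is its barrier?

The ring in which the bonds change holds five atoms at the saddle point: C5, S3, O9, C1 and C8. Three of them come from `[CH2:5]=[S+:3][O-:9]`, a chain of carbon, sulfur and oxygen. C5 is a methylene end, joined to S3 by a double bond. S3 bears the positive formal charge, and O9, joined to S3 by a single bond, bears the negative one, so the chain as a whole is neutral. The other two atoms come from `[CH2:8]=[CH2:1]`, where C8 and C1 are methylene carbons joined by a double bond. These two carbons are alike as drawn, so the labels alone tell them apart.

The chain has two open ends, C5 and O9, and the alkene offers one carbon to each. C5-C8 forms and O9-C1 forms: two new bonds, each joining one partner to the other. C5-S3 drops to a single bond, and C8-C1 drops to a single bond. S3-O9 is drawn as a single bond on both sides of the arrow. In the product `[CH2:8]1[CH2:1][O:9][S:3][CH2:5]1`, S3 is joined to C5 and O9, O9 to S3 and C1, C1 to O9 and C8, and C8 to C1 and C5. The product is a saturated ring of five atoms with sulfur and oxygen next to each other, and it carries no formal charge. The step therefore trades two double bonds and a pair of formal charges for two new single bonds and a neutral ring.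

No structure was relaxed in a solvent: each number there rests on single points at the gas-phase geometries and is set against the gas phase; energies are electronic, at B3LYP-D3(BJ)/def2-SVP, the barrier counted from the complex of the two partners; 0.5 kcal/mol or less counts as about the same. The calculation finds a barrier of 14.0 kcal/mol in the gas phase. In acetonitrile the conductor-like model raises the barrier by 0.5 kcal/mol and SMD lowers it by 0.6 kcal/mol: the first counts as about the same as in the gas phase. In toluene the conductor-like model raises the barrier by 0.2 kcal/mol and SMD lowers it by 0.7 kcal/mol: the first counts as about the same as in the gas phase. In the conductor-like model the barrier comes out about the same in acetonitrile and in toluene: 0.3 kcal/mol apart. Charges are IAO charges. The labelled atoms are C5, S3 and O9 of the chain and C8 and C1 of the alkene, where C5-C8 and O9-C1 form and C5-S3 and C8-C1 drop to single bonds. The labelled atoms bear 0.48 e less charge, whatever its sign, at the transition state than at the reactant end of the path. In every 100 steps computed alike whose labelled atoms bear over 0.10 e less charge, signs aside, at the transition state, acetonitrile in the conductor-like model lowers the barrier in 31, raises it in 33 and leaves it about the same in 36: this step belongs to the 36 with about the same barrier; in SMD acetonitrile lowers this step's barrier. B3LYP-D3(BJ)/def2-SVP puts this step's gas-phase barrier too low: on the same geometries ωB97M-V/def2-TZVP gives 22.6 kcal/mol.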